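`O=c1o[cH:8][cH:6][cH:7][cH:4]1.C1CC1[CH:9]=[CH2:3]>>O=C1O[C@@H:8]2[CH:6]=[CH:7][C@H:4]1[C@@H:9](C1CC1)[CH2:3]2`

`O=c1o[cH:8][cH:6][cH:7][cH:4]1.N#Cc1ccc([CH:9]=[CH2:3])cc1>>N#Cc1ccc([C@@H:9]2[C@H:4]3C(=O)O[C@H:8]([CH:6]=[CH:7]3)[CH2:3]2)cc1`

Each of the two reactions drawn here, read from left to right, is a Diels-Alder reaction of a 2-pyrone with an alkene.

The single change between the two structures is the group on C9 of the alkene. In the cyclopropyl member that group is a three-membered carbon ring, joined to C9 through one of its ring carbons; in the 4-cyanophenyl member it is a benzene ring, joined to C9 at one ring carbon and bearing a cyano group at the ring carbon opposite. The other partner is the same in both members: a pyrone, a six-membered ring of five carbons and one oxygen, in which the carbonyl carbon stands between the ring oxygen and C4, and C8 is bonded to the ring oxygen. The ring carbons C4, C7, C6 and C8 make up the diene, with C4 and C8 as its termini. The alkene consists of C9 and the methylene end C3. Two bonds form in both members: C4-C9 and C8-C3. No bond breaks as drawn. C4-C7, C6-C8 and C9-C3 each drops to a single bond, and C7-C6 rises to a double bond. The varied group sits directly on C9, an atom that gains a bond. Each product is a bridged bicyclic lactone in which C4 and C8 are the bridgeheads, linked by three two-atom bridges: the ester unit, the pair C7 and C6, and the pair C9 and C3, with the varied group still on C9.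

The geometries come from the gas phase for both media; the barriers are given in electronic energy, all of them at B3LYP-D3(BJ)/def2-SVP; which barrier is the lower is said only for gaps over 1.0 kcal/mol; either member's barrier starts from the separated molecules.

In the gas phase the barrier is 16.4 kcal/mol for the cyclopropyl member and 13.6 kcal/mol for the 4-cyanophenyl member: the two lie 2.8 kcal/mol apart, and the 4-cyanophenyl member has the lower barrier.

The cyclopropyl member comes to a barrier of 16.5 kcal/mol in a conductor-like polarizable continuum model of acetonitrile, the 4-cyanophenyl member to one of 13.2 kcal/mol, a gap of 3.3 kcal/mol with the 4-cyanophenyl member as the lower.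

Going from the gas phase to the conductor-like model of acetonitrile, the barrier of the cyclopropyl member moves by +0.1 kcal/mol, that of the 4-cyanophenyl member by -0.4 kcal/mol; with its sign, as the 4-cyanophenyl member's barrier less the cyclopropyl member's, the gap reads -2.8 kcal/mol and then -3.3 kcal/mol: a move of 0.5 kcal/mol.

Across 178 counted pairs of 125 reactions in this class, 0.6 kcal/mol is the median size of a barrier's move and 0.7 kcal/mol that of a gap's; eight of ten gaps move by 1.2 kcal/mol or less; of the 128 pairs whose gap is called in the gas phase, the order in the conductor-like model of acetonitrile is the same in 111, the reverse in none and too close to call in 17; this pair is one of those counted.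

Where a further pair of the class comes in, the gap in the conductor-like model of acetonitrile is usually found within 1.2 kcal/mol of the gap in the gas phase; a barrier by itself moves by 0.6 kcal/mol in the median, no further than a gap (0.7 kcal/mol); what is counted is what the change of medium does to a pair's gap, not the error of the continuum model.

This pair's own move of the gap, 0.5 kcal/mol, lies within the 1.2 kcal/mol that covers eight cases of ten; and the order stands: the lower barrier is the 4-cyanophenyl member's in the gas phase and in the conductor-like model of acetonitrile.

How often such an estimate holds was counted on some computed cases of the class; for further cases it may hold less often.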